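`CC[CH:9]=[N+:3]=[N-:1].CN(C)[C:7]#[C:5]C`

Trust nothing until the atoms are counted: the ring in which the bonds change holds five of them, C9, N3, N1, C7 and C5, and the reaction as drawn is `CC[CH:9]=[N+:3]=[N-:1].CN(C)[C:7]#[C:5]C>>CC[C@H:9]1[N:3]=[N:1][C:7](N(C)C)=[C:5]1C`.

The step drawn here, read from left to right, is a 1,3-dipolar cycloaddition of a diazo compound to an alkyne.

Check the drawing atom by atom. In `CC[CH:9]=[N+:3]=[N-:1]`, C9 carries an ethyl group and one hydrogen and is doubly bonded to N3, which bears the formal plus charge, while the terminal N1 bears the formal minus charge. In `CN(C)[C:7]#[C:5]C`, C7 carries the dimethylamino group, C5 carries a methyl group, and a triple bond joins the two. Now read round the ring of `CC[C@H:9]1[N:3]=[N:1][C:7](N(C)C)=[C:5]1C`: C9, N3, N1, C7, C5, and back to C9. Each carbon keeps its group, and neither nitrogen bears a formal charge any more. C9 is drawn as a stereocentre.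

Two bonds form, C9-C5 and N1-C7. C9-N3 drops to a single bond. C5-C7 is drawn triple on the left of the arrow and double on the right.

That much the drawing settles; a sceptic wants the terms of every number stated at the outset. Here, unless something else is named, barriers are counted from the complex of the two partners and given in electronic energy, in the gas phase, at B3LYP-D3(BJ)/def2-SVP. Bond orders are Wiberg bond orders in the IAO basis and charges are IAO charges.

Take the two pairs of atoms that must join: how far apart do C9 and C5 stand, and N1 and C7? At 2% of the stretch of the path in which the bonds change, the electronic energy at B3LYP-D3(BJ)/def2-SVP in the gas phase is 13.8 kcal/mol above the complex of the two partners, with C9-C5 at 2.55 Å (bond order 0.07), N1-C7 at 2.71 Å (0.05).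

Where does the transition state lie? The transition state lies at 27% of the stretch of the path in which the bonds change.

How high does that saddle point stand? The calculation gives a 20.8 kcal/mol barrier at B3LYP-D3(BJ)/def2-SVP in the gas phase, in electronic energy, above the complex of the two partners, and beside it stands a 22.8 kcal/mol barrier at ωB97M-V/def2-TZVP//B3LYP-D3(BJ)/def2-SVP in the gas phase, in electronic energy, above the complex of the two partners.

A place on the path is one measure; what do the two forming bonds say for themselves, counted in bond order? At the transition state the two forming bonds stand, on average, at 25% of their change in bond order; under 40% counts as early and over 60% as late, so it is early; the per cent of the stretch measures something else, the place on the way.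

The path runs in one stage.

What do C9-C5 and N1-C7 show toward the close of the stretch? At 97% of the stretch of the path in which the bonds change, the electronic energy at B3LYP-D3(BJ)/def2-SVP in the gas phase is 40.7 kcal/mol below the complex of the two partners, with C9-C5 at 1.54 Å (bond order 0.99), N1-C7 at 1.57 Å (0.95).

From the point at 97% of that stretch the energy has 12.4 kcal/mol yet to fall to the minimum at the product end of the path.

For the step as a whole the calculation gives a reaction energy of -53.1 kcal/mol at B3LYP-D3(BJ)/def2-SVP in the gas phase, in electronic energy, between the minima at the two ends of the path.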